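`COC(=O)[C:8]1=[CH:6][C@@H:5]2[C:9](=O)[O:11][C@H:7]1[C:3](Br)=[CH:4]2`

The bonds that have to break are C5-C9 and C7-O11, in the reaction `COC(=O)[C:8]1=[CH:6][C@@H:5]2[C:9](=O)[O:11][C@H:7]1[C:3](Br)=[CH:4]2>>COC(=O)[c:8]1[cH:6][cH:5][cH:4][c:3](Br)[cH:7]1.O=[C:9]=[O:11]`. As drawn, from left to right, this step is a retro-Diels-Alder loss of carbon dioxide from the bicyclic adduct of a 2-pyrone and an alkyne. The reactant is a bicyclic lactone: a six-membered carbon ring of C3, C4, C5, C6, C8 and C7, spanned from C5 to C7 by a two-atom bridge. That bridge is the lactone unit, with C9 bonded to C5 and bearing a carbonyl oxygen, and O11 bonded to C7. C5 and C7 are the bridgeheads, and each carries one hydrogen. The other two bridges are alkenes, one a double bond between C6 and C8, the other a double bond between C3 and C4. C8 carries the methyl ester group and C3 carries the bromine, and both of these carbons are neighbours of C7. The neighbours of C5 are C4 and C6, each with one hydrogen. No bond on the product side joins a new pair of atoms. Two molecules stand there. One is carbon dioxide, where C9 holds O11 and the carbonyl oxygen, and O11-C9 rises to a double bond. The other is a benzene ring made of C3 to C8, with hydrogens on C4, C5, C6 and C7, and with the ester and the bromine meta to each other across C7.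
Reaction energies are differences between the separate, relaxed molecules of the two sides; one set of geometries, optimised at B3LYP-D3(BJ)/def2-SVP, serves both levels; the comparison is of electronic energies in the gas phase. This step's reaction energy is -54.2 kcal/mol at B3LYP/def2-SVP and -48.6 kcal/mol at B3LYP-D3(BJ)/def2-SVP, a shift of +5.6 kcal/mol. In this class, with 367 steps counted, the shift has a median of +5.7 kcal/mol, eight of ten from +5.4 kcal/mol to +6.4 kcal/mol; among those counted, this step lies inside that span. As to a further step of the class, add 5.7 kcal/mol to the value at B3LYP/def2-SVP, and the result estimates that step's reaction energy at B3LYP-D3(BJ)/def2-SVP, usually to within 0.7 kcal/mol, as far as that span reaches from the median; what the margin covers is the shift's spread among the counted steps, not the error of either level. On this step: -54.2 kcal/mol plus 5.7 kcal/mol gives -48.5 kcal/mol, where B3LYP-D3(BJ)/def2-SVP gives -48.6 kcal/mol, 0.1 kcal/mol away, inside the margin.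

How often such an estimate holds was counted on some computed cases of the class; for further cases it may hold less often.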